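A: Start at the sulfur of `O=[S:5]1(=O)[CH2:10][CH:7]=[CH:4][CH:6]=[C:8](C(F)F)[CH2:9]1`. S5 carries two oxygens and is bonded to two methylene carbons, C9 and C10. Next to C9 stands C8, which bears the difluoromethyl group. Next to C10 stands C7, an alkene carbon with a hydrogen. The ring has seven atoms.

B: And the step as drawn?

A: It is `O=[S:5]1(=O)[CH2:10][CH:7]=[CH:4][CH:6]=[C:8](C(F)F)[CH2:9]1>>O=[S:5]=O.FC(F)[C:8](/[CH:6]=[CH:4]\[CH:7]=[CH2:10])=[CH2:9]`. The step drawn here, read from left to right, is a cheletropic loss of sulfur dioxide from a 2,7-dihydrothiepine 1,1-dioxide to a hexa-1,3,5-triene whose middle double bond is cis along the chain.

B: Which bonds change?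

A: C10-S5 and C9-S5 break. C10-C7, C4-C6 and C8-C9 rise to a double bond, while C7-C4 and C6-C8 drop to a single bond.

B: What would one expect for the climb from the structures alone?

A: The forecaster reasoned that the flexible ring could reach a twisted geometry for this step. It reasoned that two bonds breaking at one sulfur and the reorganised pi system would still cost energy. The forecaster judged that the difluoromethyl group on C8 should lower the barrier slightly.

B: And the balance of the whole step?

A: The forecaster reasoned that the step would cost two strong carbon-sulfur bonds. It expected the freed sulfur dioxide, the opened ring and the conjugated triene to outweigh that loss. The step should therefore release energy.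

B: How high is the climb, then?

A: What follows is electronic energy at ωB97M-V/def2-TZVP on geometries from B3LYP-D3(BJ)/def2-SVP in the gas phase wherever nothing else is named, with each barrier counted from the reactant at its lowest located minimum. The calculation gives a barrier of 38.5 kcal/mol in electronic energy above the reactant at its lowest located minimum at ωB97M-V/def2-TZVP//B3LYP-D3(BJ)/def2-SVP in the gas phase. The blind forecast of 32.0 kcal/mol for the barrier in electronic energy above the reactant at its lowest located minimum at ωB97M-V/def2-TZVP//B3LYP-D3(BJ)/def2-SVP in the gas phase was 6.5 kcal/mol too low.

B: Is there a second starting point for the count?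

A: The minimum at the reactant end of the path is one, and from it the calculation has a barrier of 37.7 kcal/mol in electronic energy above the minimum at the reactant end of the path at ωB97M-V/def2-TZVP//B3LYP-D3(BJ)/def2-SVP in the gas phase.

B: What happens on the same structures with other methods?

A: Keeping the structures of the saddle point and of the minima on both sides as B3LYP-D3(BJ)/def2-SVP gave them, the barrier in electronic energy above the reactant at its lowest located minimum in the gas phase is 22.2 kcal/mol at B3LYP-D3(BJ)/def2-SVP, 34.3 kcal/mol at M06-2X/6-31G(d), 35.8 kcal/mol at M06-2X/def2-TZVP, 32.2 kcal/mol at ωB97X-D/def2-SVP and 38.5 kcal/mol at ωB97M-V/def2-TZVP.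

B: Take the shifts from the geometry's own method in turn.

A: First, set against B3LYP-D3(BJ)/def2-SVP, M06-2X/6-31G(d)//B3LYP-D3(BJ)/def2-SVP raises the barrier, counted from the reactant at its lowest located minimum, by 12.1 kcal/mol, both in electronic energy in the gas phase. Next, set against B3LYP-D3(BJ)/def2-SVP, M06-2X/def2-TZVP//B3LYP-D3(BJ)/def2-SVP raises the barrier, counted from the reactant at its lowest located minimum, by 13.6 kcal/mol, both in electronic energy in the gas phase. Then, set against B3LYP-D3(BJ)/def2-SVP, ωB97X-D/def2-SVP//B3LYP-D3(BJ)/def2-SVP raises the barrier, counted from the reactant at its lowest located minimum, by 10.0 kcal/mol, both in electronic energy in the gas phase.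

B: And with a continuum around the molecule?

A: For one polar medium, going from the gas phase to a conductor-like polarizable continuum model of acetonitrile at B3LYP-D3(BJ)/def2-SVP, in electronic energy, moves the barrier, counted from the reactant at its lowest located minimum, by 0.1 kcal/mol, which counts as about the same, and going from the gas phase to the SMD (solvation model based on density) continuum model of acetonitrile at B3LYP-D3(BJ)/def2-SVP, in electronic energy, moves the barrier, counted from the reactant at its lowest located minimum, by 0.1 kcal/mol, which counts as about the same. For the other medium, going from the gas phase to a conductor-like polarizable continuum model of toluene at B3LYP-D3(BJ)/def2-SVP, in electronic energy, moves the barrier, counted from the reactant at its lowest located minimum, by 0.2 kcal/mol, which counts as about the same, and going from the gas phase to the SMD (solvation model based on density) continuum model of toluene at B3LYP-D3(BJ)/def2-SVP, in electronic energy, moves the barrier, counted from the reactant at its lowest located minimum, by 0.1 kcal/mol, which counts as about the same.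

B: Where does the step lead?

A: The path shows a reaction energy of 21.7 kcal/mol in electronic energy between the minima at the two ends of the path at ωB97M-V/def2-TZVP//B3LYP-D3(BJ)/def2-SVP in the gas phase. Its ends also have a reaction energy of 11.0 kcal/mol in electronic energy between the minima at the two ends of the path at B3LYP-D3(BJ)/def2-SVP in the gas phase. The separated products give a reaction energy of 23.6 kcal/mol in electronic energy between the separate, relaxed molecules of the two sides at ωB97M-V/def2-TZVP//B3LYP-D3(BJ)/def2-SVP in the gas phase. The blind forecast of -10.0 kcal/mol for the reaction energy in electronic energy between the separate, relaxed molecules of the two sides at ωB97M-V/def2-TZVP//B3LYP-D3(BJ)/def2-SVP in the gas phase was 33.6 kcal/mol too low.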